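`[N-:6]=[N+:3]=[O:1].CC(C)O[C:9]1=[CH:7]CCC1`

Two bonds have to be made, O1-C7 and N6-C9, in `[N-:6]=[N+:3]=[O:1].CC(C)O[C:9]1=[CH:7]CCC1>>CC(C)O[C@:9]12CCC[C@H:7]1[O:1][N:3]=[N:6]2`. What has to be broken? Nothing is cut outright in the drawing: C7-C9 drops to a single bond, and O1-N3 drops to a single bond. The isopropoxy group stands on C9, and C7 carries a hydrogen. In the product, a new ring of O1, N3, N6, C9 and C7 shares the C7-C9 bond with the carbocycle. As drawn, from left to right, this step is a 1,3-dipolar cycloaddition of nitrous oxide to an alkene.

At the saddle point, the reacting atoms form a ring of five atoms. That saddle point and the minima on both sides were optimised at B3LYP-D3(BJ)/def2-SVP in the gas phase; every other level here is a single point on those geometries. What remains open? How high does this saddle point stand, and how much does the height depend on the level at which the energy is taken? Does the reaction energy depend on the level as well? Nothing can be judged until the terms are fixed: what follows is electronic energy at B3LYP-D3(BJ)/def2-SVP in the gas phase, with each barrier counted from the separated molecules, wherever nothing else is named.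

Two other levels stand beside the geometry's own, and a careful reader asks for the shifts ahead of the barriers. In the calculation, set against B3LYP-D3(BJ)/def2-SVP, B3LYP/6-31G(d)//B3LYP-D3(BJ)/def2-SVP raises the barrier, counted from the separated molecules, by 4.7 kcal/mol; both barriers are in electronic energy in the gas phase. For the remaining level, the calculation has it that set against B3LYP-D3(BJ)/def2-SVP, B3LYP-D3(BJ)/def2-TZVP//B3LYP-D3(BJ)/def2-SVP raises the barrier, counted from the separated molecules, by 3.5 kcal/mol; both barriers are in electronic energy in the gas phase.

A shift is only a difference, so what are the barriers themselves? The level of the geometry comes first, and the calculation arrives at a barrier that comes to 24.4 kcal/mol above the separated molecules, in electronic energy at B3LYP-D3(BJ)/def2-SVP in the gas phase. Next stands a barrier that comes to 29.1 kcal/mol above the separated molecules, in electronic energy at B3LYP/6-31G(d)//B3LYP-D3(BJ)/def2-SVP in the gas phase. The remaining single point brings a barrier that comes to 27.9 kcal/mol above the separated molecules, in electronic energy at B3LYP-D3(BJ)/def2-TZVP//B3LYP-D3(BJ)/def2-SVP in the gas phase.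

One question is left: how do the two sides of the reaction lie against each other, level by level? The calculation yields a reaction energy of -10.0 kcal/mol between the separate, relaxed molecules of the two sides, in electronic energy at B3LYP-D3(BJ)/def2-SVP in the gas phase. Next comes a reaction energy of -8.3 kcal/mol between the separate, relaxed molecules of the two sides, in electronic energy at B3LYP/6-31G(d)//B3LYP-D3(BJ)/def2-SVP in the gas phase. Finally there is a reaction energy of -5.8 kcal/mol between the separate, relaxed molecules of the two sides, in electronic energy at B3LYP-D3(BJ)/def2-TZVP//B3LYP-D3(BJ)/def2-SVP in the gas phase. Outside that comparison, for steps of this kind the more reliable ωB97M-V/def2-TZVP puts the reaction energy about 9 kcal/mol lower than B3LYP-D3(BJ)/def2-TZVP does, which would make it about -15 kcal/mol for this step. ωB97M-V/def2-TZVP also gives this step a barrier of 30.4 kcal/mol.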